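Which bonds have to be broken and made in `FC(F)(F)[C:3]1=[C:7](C(F)(F)F)[C@@:9]2(c3ccc(Br)cc3)O[C@@H:2]1[CH:8]=[CH:6]2>>FC(F)(F)[C:3]#[C:7]C(F)(F)F.Brc1ccc(-[c:9]2o[cH:2][cH:8][cH:6]2)cc1`, and what barrier does this step carry?

The step drawn here, read from left to right, is a retro-Diels-Alder loss of an alkyne from a 7-oxanorbornadiene to a furan.

C9-C7 and C2-C3 are the two bonds that have to break. What has to be made lies between atoms already joined in the reactant, as changes of bond order.

The reactant is a bicycle with two bridgehead carbons, C9 and C2, linked by three bridges: the oxygen atom, the two-carbon bridge of C3 and C7, and the two-carbon bridge of C8 and C6. The six carbons C9, C7, C3, C2, C8 and C6 make up a six-membered ring, and the oxygen spans that ring between C9 and C2, which closes two five-membered rings through the oxygen. C9 bears the para-bromophenyl group and is bonded to the oxygen, C7 and C6. C2 bears one hydrogen and is bonded to the oxygen, C3 and C8. C3 and C7 are joined by a double bond, and each bears a trifluoromethyl group. C6 and C8 are joined by a double bond, and each bears one hydrogen.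

As C9-C7 and C2-C3 break, C3 and C7 stand apart as a separate molecule, and C3-C7 rises from a double bond to a triple bond, flanked by the two trifluoromethyl groups. Both carbon-oxygen bonds of the bridge stay. C9-C6 rises to a double bond, C8-C2 rises to a double bond, and C6-C8 drops to a single bond. The new furan ring consists of the oxygen, C9, C6, C8 and C2, with the para-bromophenyl group on C9.

Counted from the reactant at its lowest located minimum; in this class one molecule passes through the saddle point; all at B3LYP-D3(BJ)/def2-SVP in the gas phase, the geometries and harmonic frequencies too. The energy that vibrations keep at absolute zero, the zero-point energy, differs between starting point and saddle point: that difference is added. A correction of -2.0 kcal/mol leads from 28.4 kcal/mol in electronic energy to 26.4 kcal/mol with zero-point energy. 196 reactions counted for the class: a median correction of -2.9 kcal/mol, four in five between -3.4 kcal/mol and -2.3 kcal/mol. Taking 2.9 kcal/mol off the electronic barrier of each of these reactions gave the one with zero-point energy to within 0.6 kcal/mol in at least four cases in five: the margin to keep. Here: 25.5 kcal/mol with the median correction, 26.4 kcal/mol by the calculation: 0.9 kcal/mol apart, outside the margin. On the same geometries the more reliable ωB97M-V/def2-TZVP gives this step an electronic barrier of 35.6 kcal/mol.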